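`C1CC12[O:4][CH2:10][CH2:9]2>>C1CC1([O+:4]=[CH-:10])[CH3:9]` is the first reaction and `C[c:5]1[n:8][cH:12][cH:7][o:2]1>>C[C:5]1=[N:8][C@@H:12]1[CH:7]=[O:2]` is the second reaction.

What goes into the first reaction is `C1CC12[O:4][CH2:10][CH2:9]2`, a spiro compound of carbon, hydrogen and one oxygen atom. A cyclopropane ring and an oxetane ring share one carbon atom; a ring of three and a ring of four meet at a single centre. Going round the oxetane from the shared carbon, the atoms are O4, C10 and C9, and C9 is bonded back to the shared carbon. C10 bears two hydrogen atoms, one of them H10, and C9 bears two hydrogen atoms of its own. The two remaining cyclopropane carbons carry no label and keep all their bonds. Two bonds break: C9-C10, a ring bond of the oxetane, is lost, and C10-H10 breaks. One bond forms: C9-H10 is the new bond, by which H10 passes from one carbon atom to its neighbour. C10-O4 rises to a double bond in the drawing of the product. C9 starts with bonds to the shared carbon, to C10 and to two hydrogens, and it ends with bonds to the shared carbon and to three hydrogens. C10 starts with four neighbours and ends with two, O4 and one hydrogen atom. O4 keeps both its neighbours. The product `C1CC1([O+:4]=[CH-:10])[CH3:9]` keeps the cyclopropane, whose substituted carbon now bears a methyl group, made of C9 with the former H10 and its two original hydrogens, and an oxygen substituent in which O4 carries a formal positive charge and C10 a formal negative charge. At the saddle point three of the four named atoms form a ring, and one changing bond lies outside it.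

Each barrier is counted from the minimum at the reactant end of the path; all stand at ωB97M-V/def2-TZVP on geometries from B3LYP-D3(BJ)/def2-SVP in the gas phase. Temperature 298.15 K; zero-point and thermal terms from a frequency calculation at B3LYP-D3(BJ)/def2-SVP. The first reaction's barrier in kcal/mol: electronic energy 86.1; with zero-point energy 81.9; enthalpy 81.9; free energy (harmonic, 1 atm) 82.1; free energy (low modes after Grimme, 1 M) 82.0.

What goes into the second reaction is `C[c:5]1[n:8][cH:12][cH:7][o:2]1`, an oxazole with a methyl group. The ring has five members: one oxygen, one nitrogen and three carbon atoms. C5 bears the methyl group and lies between O2 and N8; next to N8 comes C12, next to C12 comes C7, and C7 is bonded to O2. C12 and C7 bear one hydrogen atom each. One bond breaks and one forms. C5-O2 breaks, which opens the oxazole ring, and C5-C12 forms across it. C12-C7 drops to a single bond and C7-O2 rises to a double bond. C5 exchanges O2 for C12 among its neighbours, O2 ends with C7 alone, and C12 goes from three neighbours to four. The product is `C[C:5]1=[N:8][C@@H:12]1[CH:7]=[O:2]`. It holds a ring of three, made of two carbon atoms and one nitrogen atom, with a carbon-nitrogen double bond inside it. C5, N8 and C12 are the ring atoms; C5 keeps its methyl group, and C12 bears its hydrogen atom and an aldehyde group made of C7 and O2. C12 is a stereocentre in the drawing of the product. All hydrogen atoms stay on the atoms that bore them at the start. At the saddle point four of the five named atoms form a ring, and one changing bond lies outside it.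

The barrier of the second reaction, kind by kind, in kcal/mol: 81.3 (electronic energy), 76.9 (with zero-point energy), 77.7 (enthalpy), 76.2 (free energy, harmonic, 1 atm), 76.2 (free energy, low modes after Grimme, 1 M). A move of the standard state from 1 atm to 1 M changes neither free-energy barrier: one species goes in and one saddle point comes out in each reaction. Apart from the standard state, the last step moves the first reaction's barrier by about -0.2 and the second's by about 0.0 kcal/mol: the low modes' treatment after Grimme.

Set beside each other by what goes in and what comes out, one or more of the bonds that form or break in the first reaction end at a hydrogen atom, in the second reaction none does; both start from one molecule and end as one. Both starting molecules hold one ring oxygen atom, and in both a ring bond is given up while a ring of three is present in the product. In the spiro compound the ring of three is there from the start and passes through untouched; in the oxazole it is made in the reaction. The broken ring bond joins two carbon atoms in the oxetane and a carbon to an oxygen atom in the oxazole. The opened oxetane is drawn with two formal charges, the azirine aldehyde with neutral atoms throughout. Nitrogen occurs in the oxazole and its product alone.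

For the hydrogen shift from C10 to C9 that opens the oxetane, among the 830 reactions from one molecule, where a hydrogen goes from carbon to carbon, the zero-point step has a median of -3.7 and its first and last tenth at -5.2 and -2.7 kcal/mol: the first reaction's, -4.2 kcal/mol, lies between these two tenths. Turning to the oxazole that closes to the azirine, the second reaction's zero-point step, -4.4 kcal/mol, lies below the first tenth of the 2,894 reactions from one molecule with no hydrogen among the atoms whose bonds form or break, whose changing bonds close a ring of four: median -1.9, first and last tenth -3.3 and -0.8 kcal/mol. With both rearrangements set next to each other, with zero-point energy the first reaction's barrier changes by -4.2 and the second's by -4.4 kcal/mol: about the same step. The first reaction has eight modes above 2,500 cm-1 in the reactant and seven at the saddle point; the second has five and five; in both the first count equals the number of bonds to hydrogen atoms; in the first reaction one bond to hydrogen breaks, C10-H10, and one such mode is missing at the saddle point; in the second reaction none breaks and none is missing. For the oxetane opening and the oxazole closure in turn, of the two zero-point steps the modes above 2,500 cm-1 give -4.5 in the first reaction and -0.6 kcal/mol in the second, 3.9 kcal/mol apart, the lower in the first reaction; all other modes together give +0.3 in the first and -3.8 kcal/mol in the second. On the side of the oxazole, in the second reaction no such mode is missing, and all other modes together take 3.8 kcal/mol. In the pair at hand, in 79 of 100 pairs of this kind the zero-point step is the lower where a hydrogen is among the atoms whose bonds form or break; in this pair the two steps are about the same. Between the oxetane opening and the oxazole rearrangement, counted as the first reaction's barrier less the second's, the gap is +4.8 kcal/mol in electronic energy and +5.8 kcal/mol in free energy (low modes after Grimme, 1 M): it has moved by no more than 1.0 kcal/mol.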